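Notes to self on this hetero-cycloaddition, starting from the drawings. The diene is `C1CC1/[CH:2]=[CH:7]/[CH:6]=[CH2:5]`. C2 carries a cyclopropyl ring, C5 is an unsubstituted methylene end, and C7 and C6 are the two inner carbons. The partner is `C=C[CH:8]=[O:1]`. Here the reacting unit is the carbonyl group, C8 and O1, and the vinyl group on C8 stays a spectator. The product is `C=C[C@@H:8]1[CH2:5][CH:6]=[CH:7][C@H:2](C2CC2)[O:1]1`, a six-membered ring holding one oxygen, with the vinyl group on C8 and the cyclopropyl group on C2, both next to O1.

Bookkeeping from the drawn structures: C5-C8 forms and C2-O1 forms. C5-C6 drops to a single bond, C7-C2 drops to a single bond, and C8-O1 drops to a single bond. C6-C7 rises to a double bond. At the saddle point the reacting atoms form a ring of six atoms, and the arrangement is endo.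

The saddle point and the minima on both sides were optimised at B3LYP-D3(BJ)/def2-SVP in the gas phase. Every other level below is a single point on those structures.

Questions I want answered for later. How high is the barrier at the geometry's own level? What do the other two levels give on the same structures? What is the share of the dispersion term? How do the reaction energies come out?

Convention for these notes: unless something else is named, an energy here is an electronic energy at B3LYP-D3(BJ)/def2-SVP in the gas phase, and a barrier is counted from the separated molecules.

Barriers now, own level at the head of the list. The calculation finds a 19.8 kcal/mol barrier in electronic energy above the separated molecules at B3LYP-D3(BJ)/def2-SVP in the gas phase. With the dispersion term left off, the single points yield a 27.6 kcal/mol barrier in electronic energy above the separated molecules at B3LYP/def2-SVP//B3LYP-D3(BJ)/def2-SVP in the gas phase. With the other basis set, the same step has a 19.4 kcal/mol barrier in electronic energy above the separated molecules at B3LYP-D3(BJ)/6-31G(d)//B3LYP-D3(BJ)/def2-SVP in the gas phase.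

Reaction energies, same order of levels. The ring closure comes with a reaction energy in electronic energy between the separate, relaxed molecules of the two sides at B3LYP-D3(BJ)/def2-SVP in the gas phase that comes to -20.6 kcal/mol. Next stands a reaction energy in electronic energy between the separate, relaxed molecules of the two sides at B3LYP/def2-SVP//B3LYP-D3(BJ)/def2-SVP in the gas phase that comes to -14.1 kcal/mol. The third entry is a reaction energy in electronic energy between the separate, relaxed molecules of the two sides at B3LYP-D3(BJ)/6-31G(d)//B3LYP-D3(BJ)/def2-SVP in the gas phase that comes to -20.4 kcal/mol.

Now the shifts against the geometry's own level. On the dispersion term: at B3LYP-D3(BJ)/def2-SVP, in electronic energy, the D3(BJ) dispersion term lowers the barrier, counted from the separated molecules, by 7.8 kcal/mol. On the basis set: set against B3LYP-D3(BJ)/def2-SVP, B3LYP-D3(BJ)/6-31G(d)//B3LYP-D3(BJ)/def2-SVP moves the barrier, counted from the separated molecules, by 0.3 kcal/mol, which counts as about the same, both in electronic energy in the gas phase.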